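`C[SiH:1](C)[CH2:6]/[CH:3]=[CH:9]/Oc1ccccc1>>C[SiH:1](C)[C@H:9](Oc1ccccc1)[CH:3]=[CH2:6]`

`CC(C)C/[CH:9]=[CH:3]/[CH2:6][SiH:1](C)C>>CC(C)C[C@H:9]([CH:3]=[CH2:6])[SiH:1](C)C`

As drawn, from left to right, either reaction is a 1,3-silyl shift of an allylsilane.

Both reactions share the same working part. A silicon atom, Si1, carries two methyl groups and one hydrogen, and it is bonded to the methylene carbon C6. C6 is bonded to C3, and C3 is joined by a double bond to C9, so each starting molecule is a chain of three carbons with silicon on one end. In the phenoxy member and in the isobutyl member alike, Si1-C9 forms and Si1-C6 breaks, while C3-C9 drops to a single bond and C6-C3 rises to a double bond. The two methyl groups and the hydrogen on silicon stay in place.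

The one group that is changed sits on C9, directly on the atom that takes the new bond to silicon. In the phenoxy member, C9 carries an oxygen that leads to a benzene ring; in the isobutyl member, it carries a methylene carbon that leads to a carbon with two methyl groups.

Each product has C9 bonded to Si1, to its hydrogen, to the changed group and to C3. C3 and C6 now form a vinyl group with C6 as its methylene end, and C9 is drawn as a stereocentre of one configuration.

Each structure is the one optimised in the gas phase, with the solvent model added by a single-point calculation; the zero of both barriers is the reactant at its lowest located minimum; the numbers compared are electronic energies at B3LYP-D3(BJ)/def2-SVP; a gap is called only where it is larger than 1.0 kcal/mol.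

In the gas phase, the phenoxy member has a barrier of 53.1 kcal/mol and the isobutyl member one of 51.3 kcal/mol; the gap is 1.8 kcal/mol, and the lower barrier is the isobutyl member's.

In a conductor-like polarizable continuum model of acetonitrile one finds a barrier of 52.3 kcal/mol for the phenoxy member and of 50.7 kcal/mol for the isobutyl member; the gap is 1.6 kcal/mol, and the lower barrier is the isobutyl member's.

Between the gas phase and the conductor-like model of acetonitrile the two barriers move by -0.8 kcal/mol (the phenoxy member) and -0.6 kcal/mol (the isobutyl member); the gap, the isobutyl member's barrier less the phenoxy member's, goes from -1.8 kcal/mol to -1.6 kcal/mol: a move of 0.2 kcal/mol.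

For the 245 pairs counted in this class, which 186 reactions make up, 1.1 kcal/mol is the median size of a barrier's move and 0.3 kcal/mol that of a gap's; eight of ten gaps move by 0.9 kcal/mol or less; counted over the 158 pairs whose gap is called in the gas phase: the same order in the conductor-like model of acetonitrile in 152, the other order in none, too close to call in 6; the count takes in this pair too.

Should a further pair of this class come up, carry the gap over from the gas phase to the conductor-like model of acetonitrile unchanged and allow 0.9 kcal/mol, which covers eight cases of ten; against a gap's 0.3 kcal/mol, a barrier's own median move is 1.1 kcal/mol: twice as much or more; these numbers leave aside how near the continuum model comes to the truth.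

Worked on this pair: a move of 0.2 kcal/mol, within the allowance of 0.9 kcal/mol; the pair's order holds: the isobutyl member has the lower barrier in the gas phase and in the conductor-like model of acetonitrile.

How often such an estimate holds was counted on some computed cases of the class; for further cases it may hold less often.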